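`C[C:6]#[N+:4][O-:2].CN(c1ccccc1)[C:3]#[N:9]>>CN(c1ccccc1)[c:3]1[o:2][n:4][c:6](C)[n:9]1`

`C=C[C:6]#[N+:4][O-:2].CN(c1ccccc1)[C:3]#[N:9]>>C=C[c:6]1[n:4][o:2][c:3](N(C)c2ccccc2)[n:9]1`

Taken from left to right as drawn, each of the two reactions is a 1,3-dipolar cycloaddition of a nitrile oxide to a cyano group.

The one thing that differs between the two structures is the group on C6: a methyl group in the methyl member, a vinyl group in the vinyl member. On each left-hand side stand two separate molecules. One is the nitrile oxide, the chain C6, N4, O2, with a triple bond between C6 and N4, a positive charge on N4 and a negative charge on O2. The other is the cyano partner, whose C3 and N9 are joined by a triple bond and whose C3 is bonded to a nitrogen carrying a methyl and a phenyl group. On each right-hand side stands one neutral molecule with a ring of five atoms: O2, N4, C6, N9 and C3 in that order round the ring. The right-hand side has two bonds that the left-hand side lacks: C6-N9 forms and O2-C3 forms. The two triple bonds are gone: C6-N4 and N9-C3 are plain ring bonds on the right-hand side. The charges on N4 and O2 are gone as well. The changed group sits directly on C6, an atom whose bonds change: on the left-hand side it is on the end carbon of the nitrile oxide, on the right-hand side on the ring carbon between N4 and N9.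

Lower means more negative or less positive, and a lower member is named only where the two differ by more than 1.0 kcal/mol; the level B3LYP-D3(BJ)/def2-SVP and the gas phase are common to the four reaction energies; reactants and products keep the structures optimised at B3LYP-D3(BJ)/def2-SVP, where their harmonic frequencies are computed as well; either member's reaction energy is a difference between the separate, relaxed molecules of the two sides: right-hand side less left-hand side; each free energy is that of ideal gases at 1 atm and 298.15 K; where two molecules become one, the free motion of two is traded for vibration in one, and the entropy so lost puts the reaction energy in free energy above the electronic one.

The reaction energies in electronic energy are -61.0 kcal/mol (the methyl member) and -61.0 kcal/mol (the vinyl member): to the tenth the two values agree, too close to call.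

The methyl member has a reaction energy of -43.9 kcal/mol in free energy, the vinyl member one of -42.8 kcal/mol: the methyl member is lower in reaction energy by 1.1 kcal/mol.

Run the vinyl member's reaction forwards and the methyl member's backwards, on paper: the energy of that exchange is the vinyl member's reaction energy less the methyl member's.

As the kind of energy changes, the methyl member's reaction energy shifts by +17.1 kcal/mol, the vinyl member's by +18.2 kcal/mol; that takes the difference from 0.0 kcal/mol to +1.1 kcal/mol: a change of 1.1 kcal/mol.

In this class, where 60 pairs of 45 reactions are counted, the median shift of a reaction energy is 17.7 kcal/mol in size, the median change of a difference 0.5 kcal/mol; eight in ten differences change by 1.3 kcal/mol or less; 39 pairs can be ranked in electronic energy, and in free energy the ranking is unchanged in 31, reversed in none and lost, as too close, in 8; the pairs counted for the class include this pair.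

Given a further pair from this class, carry the difference in electronic energy over unchanged; eight times out of ten the difference in free energy lies within 1.3 kcal/mol of that; the lower member stays the lower in 31 of 39 pairs that can be ranked; a difference changes by 0.5 kcal/mol in the median, a reaction energy on its own shifts by 17.7 kcal/mol: at least twice as much; the 1.3 kcal/mol reflects how the differences scatter, not how accurate the harmonic treatment is.

For this pair the rule is off by 1.1 kcal/mol, a miss within the 1.3 kcal/mol that covers eight pairs in ten; in electronic energy no lower member can be named, while in free energy the methyl member lies lower.

How often such an estimate holds was counted on some computed cases of the class; for further cases it may hold less often.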